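The reactant `CC1(C)C[C:5](C)(C)[C:8]1(N)[OH:4]` is a four-membered carbon ring. C8 is a ring carbon that carries both an amino group and the hydroxyl group, O4 with its hydrogen H4. Its ring neighbour C5 carries two methyl groups, and so does the ring carbon on the other side of C8. The product `CC(C)(C[CH:5](C)C)[C:8](N)=[O:4]` is an open chain. Reading the two drawings side by side, the ring bond C5-C8 breaks, the hydroxyl bond O4-H4 breaks, and a new bond C5-H4 forms. The link C8-O4 rises to a double bond, so the amino group of the product sits on a carbonyl carbon. The four reacting atoms H4, O4, C8 and C5 form a ring of four atoms at the transition state.

What would one expect from the drawings alone? The forecaster reasoned that a hydrogen handed over within four adjacent atoms would be poorly aligned and costly. It reasoned that opening the small ring and making the carbonyl group should ease the climb somewhat. The forecaster thought that the methyl groups on C5 and the amino group on C8 would help as well, but that they could not remove the price of the tight geometry. On the geometry, the forecaster argued that cleavage of the ring bond should set the process going and would therefore be stretched a good deal at the saddle point. It expected the bond from oxygen to hydrogen to be only moderately elongated, with the hydrogen expected to sit closer to oxygen than to carbon.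

Now the saddle point itself. The calculation gives lengths of 1.74 Å for C5-H4 and 1.07 Å for O4-H4 and 2.39 Å for C5-C8 at the transition state. On the ring bond: the forecast of 2.10 Å for C5-C8 is 0.29 Å shorter than the calculated value. On the hydroxyl bond: the forecast of 1.25 Å for O4-H4 is 0.18 Å longer than the calculated value.

Distances alone do not say how much of each bond is left. For that question, the bond orders are of Wiberg's kind, in the IAO basis and the charges are IAO charges, at B3LYP-D3(BJ)/def2-SVP on the data set's geometries. The calculation finds that C5-C8 has made 76% of its change in bond order at the transition state, while O4-H4 has made 36% of its change in bond order. The bond orders themselves tell it directly: the bond order of O4-H4 at the transition state, 0.55, is larger than that of C5-C8, 0.22. On these two breaking bonds: the blind forecast that C5-C8 would be further along than O4-H4 at the transition state holds: at the transition state, O4-H4 is less advanced than C5-C8. For the new bond to hydrogen, C5-H4 has made 24% of its change in bond order at the transition state, and C5-C8 is further along than C5-H4 at the transition state. Over the whole set, the three forming and breaking bonds have made 45% of their change in bond order on average at the transition state, and the transition state is central.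

Where does the charge sit when the ring bond is this stretched? The calculation puts a charge of -0.27 e on C5 at the transition state and a charge of 0.44 e on C8. The carbonyl link shows a bond order of 1.15 for C8-O4.

That leaves the price of the step. A word on bookkeeping: barriers are counted from the reactant as the data set optimised it on its own; unless something else is named they are given in electronic energy, in the gas phase, at B3LYP-D3/TZVP. The saddle point and the energies, at B3LYP-D3/TZVP, come from the RGD1 data set, which assigned the saddle point to this reaction with a trained classifier and reports no path followed from it at a DFT level; ours, on the data set's geometries, are the bond orders and charges, at B3LYP-D3(BJ)/def2-SVP. The calculation gives a barrier in electronic energy at B3LYP-D3/TZVP in the gas phase (above the reactant as the data set optimised it on its own) that comes to 56.6 kcal/mol. On the height of the climb: the blind forecast of 48.0 kcal/mol for the barrier in electronic energy at B3LYP-D3/TZVP in the gas phase (above the reactant as the data set optimised it on its own) lies 8.6 kcal/mol under the calculated value. Comparing the ring with the open amide, the calculation gives a reaction energy of -30.8 kcal/mol in electronic energy at B3LYP-D3/TZVP in the gas phase (between the molecules of the two sides, each as the data set optimised it on its own). For the way back, closing the ring again from the amide, it gives a reverse barrier of 87.4 kcal/mol in electronic energy at B3LYP-D3/TZVP in the gas phase (above the product as the data set optimised it on its own).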